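Two drawings, one ring. `N#Cc1cccc([C@H:4]2[CH:7]=[CH:1][CH2:6]2)c1` and `[CH:1]1=[CH:7][C@H:4](Cc2ccccc2)[CH2:6]1` are both cyclobutenes, and what separates them is the group on C4. In the 3-cyanophenyl member the phenyl ring is bonded straight to C4, with the cyano group meta to that bond. In the benzyl member a methylene stands between C4 and the phenyl ring. C4 is one of the two carbons of the bond that breaks. The ring opens at C4-C6, C4-C7 rises to a double bond, C1-C6 rises to a double bond and C7-C1 drops to a single bond. The group we changed therefore sits on an atom that loses a bond. The 3-cyanophenyl member ends up as `C=C/C=C/c1cccc(C#N)c1`, the benzyl member as `C=C/C=C/Cc1ccccc1`.

The forecaster reasoned that the phenyl ring on C4 would conjugate with the forming C4-C7 double bond and help C4 as C4-C6 stretches. The forecaster thought the meta cyano group would tune that effect and leave it in place. It expected the methylene of the benzyl member to insulate the phenyl ring from C4 and leave something close to a plain alkyl group. It expected the 3-cyanophenyl member to have the lower barrier, and it guessed how wide the gap would be.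

Unless something else is named, an energy here is an electronic energy at ωB97M-V/def2-TZVP on geometries from B3LYP-D3(BJ)/def2-SVP in the gas phase, and a barrier is counted from the reactant at its lowest located minimum. The blind forecast that the 3-cyanophenyl member would have the lower barrier holds: the barrier in electronic energy above the reactant at its lowest located minimum at ωB97M-V/def2-TZVP//B3LYP-D3(BJ)/def2-SVP in the gas phase for the benzyl member, 35.7 kcal/mol, is higher than that for the 3-cyanophenyl member, 31.8 kcal/mol. On the size of the difference, the blind forecast of 3.0 kcal/mol for the gap by which the 3-cyanophenyl member would lie below the other, both barriers taken in electronic energy above the reactant at its lowest located minimum at ωB97M-V/def2-TZVP//B3LYP-D3(BJ)/def2-SVP in the gas phase, came out 0.9 kcal/mol too small, which counts as a hit. With the two groups on C4 set side by side, the barrier in electronic energy above the reactant at its lowest located minimum at ωB97M-V/def2-TZVP//B3LYP-D3(BJ)/def2-SVP in the gas phase of the 3-cyanophenyl member lies 3.9 kcal/mol below that of the benzyl member.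

Now for what happens at the two transition states. Bond orders are Wiberg bond orders in the IAO basis and charges are IAO charges, at B3LYP-D3(BJ)/def2-SVP. The bond I ask about next is C4-C6, the one that breaks at the carbon carrying the changed group. The two members are about the same in the C4-C6 distance and the charge on C6, all at the transition state. On the place along the path, the transition state is central in both members.

That leaves C4 itself, where the two groups are attached. At this carbon, the charge on C4 at the transition state of the 3-cyanophenyl member, -0.12 e, is more negative than that at the transition state of the benzyl member, -0.09 e.

The last thing I check is where the step ends, with the open diene. The reaction energy in electronic energy between the separate, relaxed molecules of the two sides at ωB97M-V/def2-TZVP//B3LYP-D3(BJ)/def2-SVP in the gas phase for the 3-cyanophenyl member, -11.3 kcal/mol, is lower than that for the benzyl member, -9.8 kcal/mol.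

As a closing look at the barriers, the barrier in electronic energy above the reactant at its lowest located minimum at B3LYP-D3(BJ)/def2-SVP in the gas phase for the 3-cyanophenyl member, 27.9 kcal/mol, is lower than that for the benzyl member, 33.4 kcal/mol.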